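In `COC(=O)[C:4]#[N+:1][N-:7]C.c1coc(C[C:8]#[CH:3])n1>>COC(=O)[c:4]1[n:1][n:7](C)[c:8](Cc2ncco2)[cH:3]1` you have to make two bonds, C4-C3 and N7-C8. The step drawn here, read from left to right, is a 1,3-dipolar cycloaddition of a nitrile imine to an alkyne.

What are the two molecules on the left? One is the nitrile imine, a chain of C4, N1 and N7, with C4-N1 drawn as a triple bond, a formal positive charge on N1 and a formal negative charge on N7. The other is a terminal alkyne, with C3-C8 as its triple bond. What sits at the reacting atoms? C4 carries a methyl ester group, and N7 carries a methyl group. C3 carries a hydrogen, and C8 carries a methylene group that links it to an oxazole ring, at the ring carbon between oxygen and nitrogen.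

And on the right? You now have one molecule, a pyrazole, and its new ring has five atoms: C4, N1, N7, C8 and C3. Which end of the alkyne goes where? C4-C3 joins the hydrogen-bearing end of the alkyne to the carbon with the ester group, and N7-C8 joins the nitrogen with the methyl group to the carbon with the methylene group. The formal charges of the nitrile imine are gone from the drawing of the product. Does any bond break? None is drawn as breaking: C4-N1 and C3-C8 are triple on the left and stand as ring bonds on the right.

Both reaction energies are taken between the separate, relaxed molecules of the two sides, the reactant side's energy being taken off the product side's; the class is one in which two molecules become one; a single level serves throughout, B3LYP-D3(BJ)/def2-SVP in the gas phase, for geometries and harmonic frequencies too; free energies are for ideal gases at 298.15 K, each species at 1 atm. In electronic energy the reaction energy is -117.2 kcal/mol, in free energy -96.2 kcal/mol: this step's correction comes to +21.0 kcal/mol. +16.5 kcal/mol is the entropy term by itself: two freely moving molecules have become one, which trades translation and rotation for vibration; the rest of the correction, +4.5 kcal/mol, is zero-point energy and thermal enthalpy. Whatever the class, over 22,021 computed steps in which two molecules become one, the largest with 28 non-hydrogen atoms, the corrections centre on a median of +18.1 kcal/mol, with four in five between +16.1 kcal/mol and +19.7 kcal/mol; without a class to go by, the estimate is the electronic reaction energy plus 18.1 kcal/mol, give or take 2.0 kcal/mol. That margin comes from the classes counted, most of them cycloadditions, and does not hold for every class: many steps that join two molecules add only about 15 kcal/mol. Set apart as this class, 384 counted steps show a median correction of +20.0 kcal/mol, with +18.5 kcal/mol to +21.5 kcal/mol for four in five; this step's own correction lies inside that range. Knowing the class sharpens the estimate: add 20.0 kcal/mol to the electronic reaction energy of a further step to reach the one in free energy, margin 1.5 kcal/mol, as far as that range reaches from the median; what the margin covers is the correction's spread, not the error of a reaction energy. For this step the count of molecules alone leads to -99.1 kcal/mol, the calculation to -96.2 kcal/mol: a gap of 2.9 kcal/mol, outside the count's margin of 2.0 kcal/mol. The class's rule on this step: -117.2 kcal/mol plus 20.0 kcal/mol gives -97.2 kcal/mol, 1.0 kcal/mol from the computed -96.2 kcal/mol, inside the class's margin of 1.5 kcal/mol; the nearer estimate is the class's.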